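Notes to self on one cycloaddition, opening with two members side by side: the methoxycarbonyloxy member, `C/[N+:7]([CH2-:8])=[CH:2]/C.COC(=O)OC[C:6]#[CH:3]>>COC(=O)OC[C:6]1=[CH:3][C@H:2](C)[N:7](C)[CH2:8]1`, and the propyl member, `C/[N+:7]([CH2-:8])=[CH:2]/C.CCCC[C:6]#[CH:3]>>CCCC[C:6]1=[CH:3][C@@H:2](C)[N:7](C)[CH2:8]1`.

Both start from the same partner, `[CH2-:8]/[N+:7](C)=[CH:2]\C`, a three-atom unit with a formal plus on N7, a formal minus on C8, and a double bond drawn between N7 and C2. The other partner is an alkyne with its triple bond between C6 and C3, and C3 carries the hydrogen. In all four members two new bonds form: C2-C3 closes on one side and C8-C6 on the other. The reacting atoms form a ring of five atoms at the transition state. C2-N7 drops to a single bond, and C3-C6 is drawn as a triple bond in the alkyne and as a double bond in the product.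

What differs from member to member? The dipole partner stays the same, and all the variation sits on the alkyne. C6 bears a methylene in every member, and the varied group hangs on that methylene, one atom away from C6 and outside the new ring. Sorting by the atom attached to that methylene gives two pairs. In `C#CCOC(=O)OC` and `C#CCOCC` it is oxygen, from the methoxycarbonyloxy group and the ethoxy group. In `C#CCCCC` and `C#CCc1ccoc1` it is carbon, a chain carbon of the propyl group and a ring carbon of the 3-furyl group.

Open questions: how high is the climb to the transition state in each member, how far have the bonds come there, and which other quantity goes along with the barrier?

Energies next. Unless something else is named, an energy here is an electronic energy at ωB97M-V/def2-TZVP on geometries from B3LYP-D3(BJ)/def2-SVP in the gas phase and a barrier is counted from the separated molecules. The lowest barrier in electronic energy above the separated molecules at ωB97M-V/def2-TZVP//B3LYP-D3(BJ)/def2-SVP in the gas phase in the series is -1.9 kcal/mol, for the methoxycarbonyloxy member. Beside it, the highest barrier in electronic energy above the separated molecules at ωB97M-V/def2-TZVP//B3LYP-D3(BJ)/def2-SVP in the gas phase in the series is 2.9 kcal/mol, for the propyl member. Between those two lies a range of 4.8 kcal/mol between the lowest and the highest value of the barrier in electronic energy above the separated molecules at ωB97M-V/def2-TZVP//B3LYP-D3(BJ)/def2-SVP in the gas phase in the series. The calculation gives a -0.1 kcal/mol barrier in electronic energy above the separated molecules at ωB97M-V/def2-TZVP//B3LYP-D3(BJ)/def2-SVP in the gas phase for the ethoxy member. Next comes a 0.9 kcal/mol barrier in electronic energy above the separated molecules at ωB97M-V/def2-TZVP//B3LYP-D3(BJ)/def2-SVP in the gas phase for the 3-furyl member.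

Now the transition state itself, with a note on terms: by bond order is meant the Wiberg bond order in the IAO basis, by charge the IAO charge, at B3LYP-D3(BJ)/def2-SVP. Where on the path does it stand? The transition state is early in all four members. How far have the two new bonds come? The two forming bonds have made 19% of their change in bond order on average at the transition state of the methoxycarbonyloxy member, and the two forming bonds have made 19% of their change in bond order on average at the transition state of the ethoxy member. In the other pair, the two forming bonds have made 20% of their change in bond order on average at the transition state of the 3-furyl member, and the two forming bonds have made 21% of their change in bond order on average at the transition state of the propyl member.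

Do the two new bonds keep pace with each other? At the transition state of the ethoxy member, C2-C3 and C8-C6 are about equally far along. Likewise, at the transition state of the 3-furyl member, C8-C6 and C2-C3 are about equally far along, and C8-C6 and C2-C3 are about equally far along at the transition state of the propyl member. For evenness, the optimised structures show a synchronicity of 0.94 at the transition state of the methoxycarbonyloxy member and a synchronicity of 0.97 at the transition state of the ethoxy member. Alongside stand a synchronicity of 0.99 at the transition state of the 3-furyl member and a synchronicity of 1.00 at the transition state of the propyl member.

One atom worth following across the members is C3, the alkyne carbon that carries the hydrogen. The oxygen pair has C3 with a charge of -0.25 e at the transition state of the methoxycarbonyloxy member and C3 with a charge of -0.27 e at the transition state of the ethoxy member. The carbon pair has C3 with a charge of -0.28 e at the transition state of the 3-furyl member and C3 with a charge of -0.29 e at the transition state of the propyl member.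

Now the reaction energies of the four. In rising order of the reaction energy in electronic energy between the separate, relaxed molecules of the two sides at ωB97M-V/def2-TZVP//B3LYP-D3(BJ)/def2-SVP in the gas phase: the methoxycarbonyloxy member, -88.0 kcal/mol; the 3-furyl member, -86.5 kcal/mol, and the ethoxy member, -86.4 kcal/mol, about the same; the propyl member, -84.6 kcal/mol.

Does the reaction energy go along with the barrier here?

Among the four members, in every pair that differs in both, the lower barrier in electronic energy above the separated molecules at ωB97M-V/def2-TZVP//B3LYP-D3(BJ)/def2-SVP in the gas phase goes with the lower reaction energy between the separate, relaxed molecules of the two sides.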